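How high is the barrier of this radical step, and how long is the new bond at its transition state?

Let us go slowly, beginning with what the forecaster could see. It saw the structures, the bonds that change and the question, and it saw no number from the calculation. Take the same view, with the step as drawn: `c1(Nc2c(n([C@H](C)C3CC3)c[c:8](n2)[CH:3]=[CH2:5])=O)ccc(OC)nc1C(F)(F)F.C[C:2](C)C>>C[C@@H](n1c(=O)c(Nc2c(C(F)(F)F)nc(OC)cc2)n[c:8](c1)[CH:3][CH2:5][C:2](C)(C)C)C1CC1`.

As drawn, the step is an addition of a carbon radical at the methylene carbon of a vinyl arene.

On the left, the substrate carries a vinyl group on the ring carbon C8, with C3 double-bonded to C5. The tert-butyl radical has its unpaired electron on C2. On the right, C5-C2 is a new bond, C5-C3 becomes a single bond, and C3 bears the unpaired electron. C3-C8 links the former vinyl group to the ring.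

Now follow the forecaster's reasoning. The forecaster expected the tert-butyl radical to behave as a strong nucleophile with a high-lying singly occupied orbital. The forecaster pictured the ring bearing the vinyl group as electron-poor, so polar charge transfer should help the transition state. Attack at the unsubstituted terminal carbon should avoid the penalty from the three methyl groups. The forecaster judged that the step would release much energy because a sigma bond would replace a pi bond and the new radical would spread into the ring. The forecaster inferred an early transition state with a long forming bond from that energy release and the polar help. The forecaster assumed that the radical would lie bound on the flat ring in the reactants, and that part of this binding would have to be given up at the transition state. That loss should add to the barrier.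

With that reasoning in hand, we can turn to the calculation. The origin of coordinates and energies is OrbMol v2, a neural network potential. For everything below, values are gas-phase electronic energy, measured from the partners' complex.

How high is it, then? The addition faces a 6.6 kcal/mol barrier. The blind guess of 6.5 kcal/mol for the barrier came out 0.1 kcal/mol too low. The step as a whole comes with a reaction energy of -29.0 kcal/mol, between the minima at either end. Only one starting arrangement and conformer of the partners was followed.

Next come the bonds around the reacting carbons. The vinyl bond shows C5-C3 at 1.33 Å in the path's first minimum, C5-C3 at 1.35 Å in the transition state and C5-C3 at 1.49 Å at the product end. The link to the ring shows C3-C8 of length 1.47 Å at the path's start, C3-C8 at 1.46 Å at the saddle point and C3-C8 at 1.39 Å at the end of the path. For the new bond, the optimised structures have C5-C2 measuring 1.55 Å at the end of the path and C5-C2 at 2.36 Å at the transition state. The guess of 2.32 Å for C5-C2 turned out 0.04 Å too short. The potential approximates ωB97M-V in def2-TZVPD.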